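The forecaster saw the drawn structures, the bonds that change, the level and the medium, and it saw no number from the calculation. The drawing is this: `c1(ccc(C2=NN(C(/C=C/c3cc(OC)c(OC)c(c3)OC)=O)[C@H](O2)c2[c:3]([Cl:2])nc3ccccc3c2)cc1)[N+](=O)[O-].C[S-:9]>>c1(c(OC)cc(/C=C/C(=O)N2N=C(c3ccc([N+]([O-])=O)cc3)O[C@@H]2c2[c:3]([S:9]C)nc3ccccc3c2)cc1OC)OC.[Cl-:2]`. In kind, the step is an attack by an anion on an aromatic carbon that carries a halogen.

Reading the substrate as a chemist reads any drawing, C3 carries the chlorine and stands next to the ring nitrogen. The neighbouring ring carbon carries a five-membered ring with two nitrogens and one oxygen. Two bonds change: C3-S9 forms and C3-Cl2 breaks.

The forecaster expected the ring nitrogen to take up negative charge in an addition-like structure. It thought the neighbouring substituent should partly shield C3 and cost some energy. The forecaster reasoned that the thiolate would sit against the substrate through contacts to polarised hydrogens, and that it would have to give up some of that stabilisation to reach C3. The forecaster judged that the attack of sulfur should set the highest point. It argued that disturbing the ring should cost energy, and that the ring nitrogen and the soft sulfur should pay back part of that cost. The forecaster pictured C3-S9 in the transition structure as clearly longer than in the product. It expected C3-Cl2 to be stretched modestly from its length in the reactant as the carbon puckered out of the ring plane.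

Now for the calculation itself. Both geometries and energies stem from OrbMol v2, which is a neural network potential. The zero is the complex of both partners, with gas-phase free energy (1 atm, 298 K, low modes after Grimme).

The height of the step comes first. The computation gives a barrier of 5.6 kcal/mol. The blind forecast of 14.0 kcal/mol for the barrier came out 8.4 kcal/mol too high. A single arrangement and conformer of the partners was followed, and a lower one may exist.

Taken from one side to the other, the step carries a reaction energy of -31.8 kcal/mol, from one end of the path to the other, with the products together as one complex.

Next, the transition state, seen through its charges and bonds. Bond orders (Wiberg) and charges are from GFN2-xTB. The methanethiolate has given up electron density at the transition state, and the substrate has taken up electron density at the saddle point.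

On the sulfur side, the optimised structure of the product has a C3-S9 separation of 1.76 Å in the path's last minimum, and the saddle point shows C3-S9 of length 2.37 Å at the transition state. The guess of 2.25 Å for C3-S9 was 0.12 Å too short. That same picture carries a bond order of 0.35 for C3-S9.

On the chlorine side, the saddle point shows a bond order of 0.90 for C3-Cl2. The bond to chlorine measures C3-Cl2 at 1.75 Å at the reactant end of the path, and the saddle point has a C3-Cl2 separation of 1.81 Å at the saddle point. The guess of 1.95 Å for C3-Cl2 ended up 0.14 Å too long. The potential was built to copy ωB97M-V/def2-TZVPD. The energy of the saddle point was lowered by three tenths of a kcal/mol, a shift fitted to DFT on similar steps.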